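The drawing comes first: `C[C:3]1=[C:8](c2c(F)c(F)c(F)c(F)c2F)[CH2:2][O:5][S@@:9](=O)[CH2:6]1>>C[C:3]([C:8](c1c(F)c(F)c(F)c(F)c1F)=[CH2:2])=[CH2:6].O=[S:9]=[O:5]`. The ring of `C[C:3]1=[C:8](c2c(F)c(F)c(F)c(F)c2F)[CH2:2][O:5][S@@:9](=O)[CH2:6]1` has six atoms: C3, C8, C2, O5, S9 and C6. C3 carries a methyl group and a double bond to C8. C2 is a methylene bonded to O5, and C6 is a methylene bonded to S9. Two bonds break, C6-S9 and C2-O5. Sulfur dioxide departs and a diene stays.

The one change is the group on C8: pentafluorophenyl in this ring, methoxycarbonyl in `COC(=O)[C:8]1=[C:3](C)[CH2:6][S@:9](=O)[O:5][CH2:2]1`. C8 is an alkene carbon of the ring, and it stands directly beside C2, one of the two carbons that break a bond.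

From the structures one would expect C2 to take on positive character as its bond to O5 breaks. The forecaster reasoned that the ester group would steady the reactant through conjugation with the C3-C8 double bond. It reasoned that the same group would sit badly beside a carbon with positive character. The forecaster argued that the pentafluorophenyl group would be twisted out of conjugation and would press on its neighbours in the closed ring. The forecaster concluded that the pentafluorophenyl member should have the lower barrier. It judged that the group's distance from the breaking bond should limit the gap.

Here the level is ωB97M-V/def2-TZVP//B3LYP-D3(BJ)/def2-SVP in the gas phase, energies are told in electronic energy and a barrier is measured from the reactant at its lowest located minimum, save where something else is named. The blind forecast that the pentafluorophenyl member would have the lower barrier does not hold: the barrier in electronic energy above the reactant at its lowest located minimum at ωB97M-V/def2-TZVP//B3LYP-D3(BJ)/def2-SVP in the gas phase for the methoxycarbonyl member, 24.1 kcal/mol, is lower than that for the pentafluorophenyl member, 27.7 kcal/mol. On the size of the difference, the blind forecast of 2.0 kcal/mol for the gap by which the pentafluorophenyl member would lie below the other, both barriers taken in electronic energy above the reactant at its lowest located minimum at ωB97M-V/def2-TZVP//B3LYP-D3(BJ)/def2-SVP in the gas phase, came out 5.6 kcal/mol too large. For the swap on C8, the barrier in electronic energy above the reactant at its lowest located minimum at ωB97M-V/def2-TZVP//B3LYP-D3(BJ)/def2-SVP in the gas phase of the pentafluorophenyl member lies 3.6 kcal/mol above that of the methoxycarbonyl member.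

Now to the transition state of each member, where the reacting atoms form a ring of six atoms on the exo path. Bond orders are Wiberg bond orders in the IAO basis, at B3LYP-D3(BJ)/def2-SVP. C2 stands beside the changed group, and the bond to ask about is C2-O5. The two members are about the same in the C2-O5 distance, the share of its change in bond order that C6-S9 has made and the share of its change in bond order that C2-O5 has made, all at the transition state. The optimised structures show C6-S9 at 2.37 Å and C2-O5 at 1.97 Å at the transition state of the methoxycarbonyl member, and C6-S9 at 2.32 Å and C2-O5 at 1.97 Å at the transition state of the pentafluorophenyl member. At the transition state of the methoxycarbonyl member, C6-S9 and C2-O5 are about equally far along. Over at the sulfur end, C6-S9 at the transition state of the pentafluorophenyl member, 2.32 Å, is shorter than that bond at the transition state of the methoxycarbonyl member, 2.37 Å. Along the path, the transition state is central in both members.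

At the end of the step, the reaction energy in electronic energy between the separate, relaxed molecules of the two sides at ωB97M-V/def2-TZVP//B3LYP-D3(BJ)/def2-SVP in the gas phase for the methoxycarbonyl member, 10.6 kcal/mol, and that for the pentafluorophenyl member, 10.6 kcal/mol, are about the same. Taken at the level of the geometries, the barrier in electronic energy above the reactant at its lowest located minimum at B3LYP-D3(BJ)/def2-SVP in the gas phase for the methoxycarbonyl member, 18.9 kcal/mol, is lower than that for the pentafluorophenyl member, 22.8 kcal/mol.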